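At the reactant end of the path stand two molecules. One is the five-membered ring `O=C1CC[N+:4](=[CH2:2])[N-:5]1`. In it, N4 carries the positive formal charge and a double bond to the methylene carbon C2, while N5, its neighbour in the ring, carries the negative formal charge and is bonded to the carbonyl carbon. The two formal charges cancel, so this molecule is neutral overall. The other molecule is the alkyne `CC(C)(C)[C:9]#[CH:7]`, whose two alkyne carbons are C9, which bears the tert-butyl group, and the terminal C7, which bears a hydrogen. The step as drawn is `O=C1CC[N+:4](=[CH2:2])[N-:5]1.CC(C)(C)[C:9]#[CH:7]>>CC(C)(C)[C:9]1=[CH:7][N:5]2C(=O)CC[N:4]2[CH2:2]1`. As drawn, from left to right, this step is a 1,3-dipolar cycloaddition of an azomethine imine to an alkyne.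

Two bonds form, C2-C9 and N5-C7. C2-N4 drops to a single bond. C9-C7 is a triple bond in the alkyne and a double bond in the drawn product. In `CC(C)(C)[C:9]1=[CH:7][N:5]2C(=O)CC[N:4]2[CH2:2]1`, C9 keeps the tert-butyl group and C7 keeps its hydrogen. The drawn product carries no formal charge. Its skeleton consists of two five-membered rings that share the nitrogen-nitrogen bond. Open at this stage are the place of the transition state on the path, the height of the barrier and the progress of the forming bonds at that point.

What follows is electronic energy at B3LYP-D3(BJ)/def2-SVP in the gas phase, with each barrier counted from the complex of the two partners, wherever nothing else is named. The bond orders are of Wiberg's kind, in the IAO basis and the charges are IAO charges. The atoms to look at are C2 with C9 and N5 with C7. 3% of the way along the stretch of the path in which the bonds change, the electronic energy at B3LYP-D3(BJ)/def2-SVP in the gas phase lies 7.3 kcal/mol above the complex of the two partners; C2-C9 measures 2.76 Å (bond order 0.06), N5-C7 measures 2.56 Å (0.06).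

Where does the transition state lie? The transition state comes at 40% of the stretch of the path in which the bonds change. How high is it? The calculation finds a barrier that comes to 14.4 kcal/mol in electronic energy above the complex of the two partners at B3LYP-D3(BJ)/def2-SVP in the gas phase. Beside it stands a barrier that comes to 17.0 kcal/mol in electronic energy above the complex of the two partners at ωB97M-V/def2-TZVP//B3LYP-D3(BJ)/def2-SVP in the gas phase. How far have the two forming bonds come at the transition state? Early or late is judged here by the bond orders: on average the two forming bonds have come 29% of their way at the transition state (early under 40%, late over 60%), which makes it early; the place on the way, in per cent of the stretch, is a second measure. The path has a single stage.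

On the product side of the transition state, the pairs to look at are again C2 with C9 and N5 with C7. 77% of the way along the stretch of the path in which the bonds change, the electronic energy at B3LYP-D3(BJ)/def2-SVP in the gas phase lies 11.7 kcal/mol below the complex of the two partners; C2-C9 measures 1.73 Å (bond order 0.86), N5-C7 measures 1.81 Å (0.77). Even so, the point at 77% of that stretch is not the path's end: its energy stands 41.4 kcal/mol above the minimum at the product end of the path. The step as a whole has a reaction energy that comes to -53.1 kcal/mol in electronic energy between the minima at the two ends of the path at B3LYP-D3(BJ)/def2-SVP in the gas phase.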